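In the reaction `C[N+:8](C)([CH2:7][C:4](C1CCC1)=[CH2:3])[O-:2]>>C[N:8](C)[O:2][CH2:3][C:4](C1CCC1)=[CH2:7]`, two methyl groups, the oxygen O2 and the methylene carbon C7 sit on the nitrogen N8. The step drawn here, read from left to right, is a [2,3]-Meisenheimer rearrangement of an allylic amine oxide. N8 carries a formal positive charge and O2 a formal negative charge. C7 is joined to C4, which bears a cyclobutyl group and is double-bonded to the terminal methylene carbon C3. Read from O2, the chain of reacting atoms runs through N8, C7 and C4 to C3. The product is a neutral molecule with no formal charges: O2 links a dimethylamino group to C3, now a methylene carbon singly bonded to C4, and C7 is the terminal methylene carbon of the alkene. The new bond C3-O2 forms between the oxygen and the alkene end of the reactant, and C7-N8 breaks. C4-C7 rises to a double bond. C3-C4 drops to a single bond. The structures are the gas-phase ones throughout, and a solvent model is laid on them in single-point calculations; each barrier stands above the reactant at its lowest located minimum; the level is B3LYP-D3(BJ)/def2-SVP throughout, and the kind of energy is electronic. This step has a barrier of 14.7 kcal/mol in the gas phase and one of 19.0 kcal/mol in a conductor-like polarizable continuum model of acetonitrile: the change of medium shifts the barrier by +4.3 kcal/mol. Taking the 45 counted steps of the class together, the barrier shifts by a median of +4.3 kcal/mol, in eight of ten steps by +2.0 kcal/mol to +5.6 kcal/mol; this step, itself counted, lies within that span. If a further step of this class is in question, to get the barrier in the conductor-like model of acetonitrile, add 4.3 kcal/mol to the one in the gas phase, the margin being 2.3 kcal/mol, the span's greatest distance from the median; that margin is on the change of medium alone; the margin of this class is larger than half of its median shift (2.3 kcal/mol against 4.3 kcal/mol): in eight of ten counted steps the barrier shifts the same way, by +2.0 kcal/mol at one end and +5.6 kcal/mol at the other. Put to this step, the rule gives 14.7 kcal/mol plus 4.3 kcal/mol, or 19.0 kcal/mol: to the tenth the barrier computed in the conductor-like model of acetonitrile; without the 4.3 kcal/mol of the rule the gap is 4.3 kcal/mol. On the same geometries the more reliable ωB97M-V/def2-TZVP gives this step a gas-phase barrier of 25.2 kcal/mol.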